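Let us put both molecules on the board and read them as drawn. The first is `CO[CH:1]=[C:6]=O`. C1 carries a methoxy group and one hydrogen, and it is double-bonded to C6, which in turn is double-bonded to an oxygen, so C6 has two double bonds and no other neighbour. The second is `C1CO[CH:7]=[CH:5]C1`, a six-membered ring holding one oxygen. C7 is bonded to that ring oxygen and double-bonded to C5, and C5 is bonded on its other side to a ring methylene.

Now the product, `CO[C@@H:1]1[C:6](=O)[C@H:7]2OCCC[C@@H:5]12`. C1-C5 forms and C6-C7 forms. C1-C6 drops to a single bond, C7-C5 drops to a single bond, and C6 keeps its double bond to oxygen. In the drawn product a four-membered ring is fused to the six-membered ring we began with, and three carbons have become stereocentres.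

What do we want to know? How high is the saddle point between these two sides, how much energy does the step give back, and how far does each of these answers depend on the level we ask?

A convention before any number goes on the board: energies are given in electronic energy at B3LYP-D3(BJ)/def2-SVP in the gas phase, unless something else is named, and a barrier is counted from the separated molecules. The geometries were optimised at B3LYP-D3(BJ)/def2-SVP, and every other level is a single point on them. For the climb, the calculation at the geometry's own level gives a 12.1 kcal/mol barrier in electronic energy above the separated molecules at B3LYP-D3(BJ)/def2-SVP in the gas phase. For the other side of the step we write down a reaction energy in electronic energy between the separate, relaxed molecules of the two sides at B3LYP-D3(BJ)/def2-SVP in the gas phase that comes to -30.2 kcal/mol.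

We begin the tour with the level whose name is nearest. With the same basis set we get an 18.8 kcal/mol barrier in electronic energy above the separated molecules at B3LYP/def2-SVP//B3LYP-D3(BJ)/def2-SVP in the gas phase. Against our starting point, going from B3LYP-D3(BJ)/def2-SVP to B3LYP/def2-SVP//B3LYP-D3(BJ)/def2-SVP, in electronic energy in the gas phase, raises the barrier, counted from the separated molecules, by 6.7 kcal/mol.

Next we change the basis set in the name and find a 17.5 kcal/mol barrier in electronic energy above the separated molecules at B3LYP/6-31G(d)//B3LYP-D3(BJ)/def2-SVP in the gas phase. Here going from B3LYP-D3(BJ)/def2-SVP to B3LYP/6-31G(d)//B3LYP-D3(BJ)/def2-SVP, in electronic energy in the gas phase, raises the barrier, counted from the separated molecules, by 5.3 kcal/mol.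

We keep that basis set and change the other part of the name, which brings a 15.6 kcal/mol barrier in electronic energy above the separated molecules at M06-2X/6-31G(d)//B3LYP-D3(BJ)/def2-SVP in the gas phase. For this level, going from B3LYP-D3(BJ)/def2-SVP to M06-2X/6-31G(d)//B3LYP-D3(BJ)/def2-SVP, in electronic energy in the gas phase, raises the barrier, counted from the separated molecules, by 3.5 kcal/mol.

Two levels remain, both with the same basis set in their names. For one of them, going from B3LYP-D3(BJ)/def2-SVP to PBE0-D3(BJ)/def2-TZVP//B3LYP-D3(BJ)/def2-SVP, in electronic energy in the gas phase, moves the barrier, counted from the separated molecules, by 0.4 kcal/mol, which counts as about the same. For the other, going from B3LYP-D3(BJ)/def2-SVP to ωB97M-V/def2-TZVP//B3LYP-D3(BJ)/def2-SVP, in electronic energy in the gas phase, raises the barrier, counted from the separated molecules, by 6.9 kcal/mol.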